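`COC[B@@H-:4](C)[N+:8](C)=[CH2:6]`

Boron B4 in the reactant bears four substituents: a methyl group, a methoxymethyl group, the hydrogen H4 and the nitrogen N8; next to it, N8 carries a methyl group and a double bond to the methylene carbon C6. The reaction as drawn is `COC[B@@H-:4](C)[N+:8](C)=[CH2:6]>>COC[B:4](C)[N:8](C)[CH3:6]`. As drawn, from left to right, this step is a hydride shift from boron to carbon in the Lewis adduct of a borane and an imine. The step starts from the Lewis adduct of the borane and the imine, and the B-N bond stays; the saddle point and the path are computed here for that adduct alone, in the gas phase. The reactant is drawn with formal charges, minus on B4 and plus on N8, and C6 holds two hydrogens besides its bond to N8. The new bond H4-C6 forms, and B4-H4 breaks. C6-N8 drops to a single bond, and C6 ends as a methyl group on N8. The product is drawn neutral, B4 with three neighbours and N8 with two methyl groups, one of them built on C6. All barriers rest on electronic energies from B3LYP-D3(BJ)/def2-SVP; the structures are the gas-phase ones throughout, and a solvent model is laid on them in single-point calculations; every barrier is taken from the reactant at its lowest located minimum. In the gas phase this step's barrier is 31.1 kcal/mol; in a conductor-like polarizable continuum model of acetonitrile it is 33.3 kcal/mol, a shift of +2.2 kcal/mol with the change of medium. Looking at all 108 counted steps of this class, this change of medium moves the barrier by +2.7 kcal/mol in the median; +1.9 kcal/mol to +3.3 kcal/mol covers eight of ten steps; this step is one of the counted; it lies within that span. When a further step of the class is taken up, to get the barrier in the conductor-like model of acetonitrile, add 2.7 kcal/mol to the one in the gas phase, the margin being 0.8 kcal/mol (so far does the span reach from its median); no error of a continuum model is in that margin, only the spread of the shift. For the step at hand, 31.1 kcal/mol plus 2.7 kcal/mol gives 33.8 kcal/mol, and the calculation in the conductor-like model of acetonitrile has 33.3 kcal/mol, and that leaves 0.5 kcal/mol, inside the margin; the barrier in the gas phase, left as it is, lies 2.2 kcal/mol from the value computed in the conductor-like model of acetonitrile.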